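The groups on and beside the reacting atoms can be read directly from the drawings. The first reactant, `C/[CH:9]=[N+:8]1\CCC(=O)[N-:2]1`, is built on a five-membered ring. In that ring N8 and N2 stand side by side, N8 with the formal positive charge and N2 with the formal negative charge. A carbonyl group stands next to N2, and two methylene groups link the carbonyl carbon back to N8. Outside the ring, N8 is doubly bonded to C9, which bears a methyl group and a single hydrogen. The second reactant, `[CH2:6]=[N:3]CC#N`, is an imine: C6 is a methylene end doubly bonded to N3, and N3 carries the cyanomethyl group.

With the reacting atoms labelled, the step as drawn is `C/[CH:9]=[N+:8]1\CCC(=O)[N-:2]1.N#CC[N:3]=[CH2:6]>>C[C@@H:9]1[N:8]2CCC(=O)[N:2]2[CH2:6][N:3]1CC#N`. The step drawn here, read from left to right, is a 1,3-dipolar cycloaddition of an azomethine imine to an imine. Two bonds form, C9-N3 and N2-C6, and C9-N8 drops to a single bond, as does N3-C6. The new ring runs through C9, N8, N2, C6 and N3, and it shares N8 and N2 with the old one, as the product `C[C@H:9]1[N:3](CC#N)[CH2:6][N:2]2C(=O)CC[N:8]12` shows. The methyl group stays on C9 and the cyanomethyl group on N3.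

For the path that joins these structures, unless the sentence names something else, read every energy as electronic energy at B3LYP-D3(BJ)/def2-SVP in the gas phase and every barrier as measured from the complex of the two partners. Throughout, by bond order is meant the Wiberg bond order in the IAO basis. The atoms to watch along it are the pairs C9 and N3, N2 and C6: 24% of the way along the stretch of the path in which the bonds change, the electronic energy at B3LYP-D3(BJ)/def2-SVP in the gas phase lies 5.7 kcal/mol above the complex of the two partners; C9-N3 measures 2.45 Å (bond order 0.11), N2-C6 measures 2.29 Å (0.18).

Where does the transition state lie? The transition state is reached at 55% of the stretch of the path in which the bonds change. How high does it stand? The calculation finds a barrier that comes to 11.1 kcal/mol above the complex of the two partners, in electronic energy at B3LYP-D3(BJ)/def2-SVP in the gas phase. Beside that value comes a barrier that comes to 12.9 kcal/mol above the complex of the two partners, in electronic energy at ωB97M-V/def2-TZVP//B3LYP-D3(BJ)/def2-SVP in the gas phase. Is it early, central or late by bond order? At the transition state the two forming bonds stand, on average, at 42% of their change in bond order; under 40% counts as early and over 60% as late, so it is central; the per cent of the stretch measures something else, the place on the way. The path has a single stage.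

Then the pairs C9 and N3, N2 and C6 are the ones to read again: 77% of the way along the stretch of the path in which the bonds change, the electronic energy at B3LYP-D3(BJ)/def2-SVP in the gas phase lies 3.3 kcal/mol above the complex of the two partners; C9-N3 measures 1.83 Å (bond order 0.67), N2-C6 measures 1.70 Å (0.76). At 77% of that stretch the path is not yet at its end: the energy there lies 24.0 kcal/mol above the minimum at the product end of the path. The step as a whole shows a reaction energy of -20.7 kcal/mol between the minima at the two ends of the path, in electronic energy at B3LYP-D3(BJ)/def2-SVP in the gas phase.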